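The forecaster thought first about the five-membered ring of the reactant. That ring stands on the left of `CN(C)C(=O)[C:10]1=[C:3](C)[O:5][C:1](=[O:6])[C:8]1=[O:7]>>CN(C)C(=O)[C:10]([C:3](C)=[O:5])=[C:8]=[O:7].[C-:1]#[O+:6]`. As drawn, from left to right, this step is a loss of carbon monoxide from a furan-2,3-dione to an alpha-oxoketene.

The drawing can be read atom by atom. The ring holds C10, C3, O5, C1 and C8, and C1 carries the exocyclic oxygen O6. C1 is tied into the ring by O5-C1 and C1-C8, and both of these bonds break in this step. C1 leaves with O6 as carbon monoxide. The other four ring atoms open into a chain. C8 ends up as the central carbon of the ketene, bound to C10 and to O7, and C3 ends up as the carbonyl carbon of the acetyl group, with O5 as its oxygen. The dimethylamide group stays on C10 and the methyl group stays on C3.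

What should the climb cost? The forecaster reasoned that the leaving fragment would gain the very strong triple bond of carbon monoxide. It argued that this gain should repay much of the cost of breaking two sigma bonds. The forecaster inferred a figure for the barrier from that balance.

Where should the two bonds to C1 stand at the saddle point? The forecaster reasoned that C8 would be the atom most eager to become linear. It expected C1-C8 to be the more advanced of the two for that reason. It thought that O5-C1 would trail slightly, since the ring oxygen would still donate into the leaving carbonyl carbon. The forecaster assumed a definite stretched length for each bond on that footing.

And the look of the saddle point as a whole? The forecaster reasoned that the step would run uphill in electronic energy. It concluded that the transition state should be central, roughly midway along the path.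

Now the energy that the step takes. Barriers are counted from the minimum at the reactant end of the path; unless something else is named they are given in electronic energy, in the gas phase, at ωB97M-V/def2-TZVP//B3LYP-D3(BJ)/def2-SVP. The balance between the two ends comes up for the calculation with a reaction energy in electronic energy between the minima at the two ends of the path at ωB97M-V/def2-TZVP//B3LYP-D3(BJ)/def2-SVP in the gas phase that comes to 13.8 kcal/mol. For the climb itself the calculation arrives at a barrier in electronic energy above the minimum at the reactant end of the path at ωB97M-V/def2-TZVP//B3LYP-D3(BJ)/def2-SVP in the gas phase that comes to 29.6 kcal/mol. The blind forecast of 32.0 kcal/mol for the barrier in electronic energy above the minimum at the reactant end of the path at ωB97M-V/def2-TZVP//B3LYP-D3(BJ)/def2-SVP in the gas phase lies 2.4 kcal/mol over the calculated value.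

Next come the two bonds to C1, starting from the intact ring. The optimised reactant has O5-C1 at 1.39 Å at the reactant end of the path and C1-C8 at 1.56 Å. The carbon-oxygen bond is the one to take up at the saddle point, where the calculation places O5-C1 at 2.11 Å at the transition state. The forecast of 1.80 Å for O5-C1 is 0.31 Å shorter than the calculated value. The carbon-carbon bond then stands in the optimised structure with C1-C8 at 2.14 Å. The forecast of 1.95 Å for C1-C8 is 0.19 Å shorter than the calculated value.

What is happening in the rest of the ring? The charges are IAO charges and the bond orders are of Wiberg's kind, in the IAO basis, at B3LYP-D3(BJ)/def2-SVP. On the way to the products O5-C3 rises to a double bond, C10-C3 drops to a single bond and C8-C10 rises to a double bond. The chain of the opening ring has O5-C3 with a bond order of 1.65 at the transition state, C10-C3 with a bond order of 1.12 and C8-C10 with a bond order of 1.44. The two carbonyl groups stand with C1-O6 with a bond order of 2.41 and C8-O7 with a bond order of 1.96.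

Which atoms carry what charge along the way? The leaving carbon C1 has a charge of 0.47 e on C1 at the reactant end of the path and then a charge of 0.25 e on C1 at the transition state. The ring oxygen O5 has a charge of -0.31 e on O5 at the reactant end of the path and then a charge of -0.39 e on O5 at the transition state. The future ketene carbon C8 has a charge of 0.29 e on C8 at the reactant end of the path and then a charge of 0.43 e on C8 at the transition state.

How far along is the step at its saddle point? The two bonds to C1 stand with O5-C1 with a bond order of 0.22 and C1-C8 with a bond order of 0.31. Bond by bond, O5-C1 has covered 78% of the way to its product bond order, and C1-C8 has covered 65% of the way to its product bond order. The forecast that C1-C8 would be the more advanced of the two does not hold: O5-C1 is ahead. The two breaking bonds have made 71% of their change in bond order on average. Beside that stands a synchronicity of 0.91 at the transition state. The path runs in one stage. The blind forecast that the transition state would be central does not hold: the saddle point is late.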